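`COC(=O)[C:6]1=[CH:3][C@H:7]2[C@@H](C(=O)C(F)(F)F)C[C@@H:5]1[O:9][C:4]2=O`

C7-C4 and C5-O9 are the two bonds to be broken in `COC(=O)[C:6]1=[CH:3][C@H:7]2[C@@H](C(=O)C(F)(F)F)C[C@@H:5]1[O:9][C:4]2=O>>COC(=O)[C:6]1=[CH:5]C[C@H](C(=O)C(F)(F)F)[CH:7]=[CH:3]1.O=[C:4]=[O:9]`, and no pair of atoms that stands apart on the left is joined on the right. The step drawn here, read from left to right, is a retro-Diels-Alder loss of carbon dioxide from the bicyclic adduct of a 2-pyrone and an alkene.

What is the molecule on the left? `COC(=O)[C:6]1=[CH:3][C@H:7]2[C@@H](C(=O)C(F)(F)F)C[C@@H:5]1[O:9][C:4]2=O` is a bicyclic lactone built on a six-membered carbocycle of C6, C3, C7, a methine carbon, a methylene carbon and C5. C7 and C5 are the bridgeheads. Three two-atom bridges run between them: C3 and C6 with their double bond, the methine and methylene carbons, and the lactone unit of C4 and O9, in which C4 also carries a carbonyl oxygen.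

What stands at the reacting atoms? C6 carries the methyl ester group. C7 and C5 each carry one hydrogen, and C5 is bonded to the methylene carbon. The methine carbon next to C7 carries the trifluoroacetyl group.

What are the molecules on the right? C4 leaves with O9 and its carbonyl oxygen as `O=[C:4]=[O:9]`, and O9-C4 rises to a double bond. The other molecule, `COC(=O)[C:6]1=[CH:5]C[C@H](C(=O)C(F)(F)F)[CH:7]=[CH:3]1`, is a six-membered carbocycle of the six carbons named above.

Where do the double bonds of that ring lie? C7-C3 rises to a double bond, and C6-C5 rises to a double bond. C3-C6 drops to a single bond. C7 and C5, the bridgeheads on the left, are the two ends of a conjugated diene unit on the right, with C3 and C6 as its inner carbons.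

The energies are electronic, in the gas phase; the geometries come from B3LYP-D3(BJ)/def2-SVP and stay the same at both levels; by reaction energy is meant the difference between the separate, relaxed molecules of the two sides. This step's reaction energy is -2.7 kcal/mol at B3LYP-D3(BJ)/def2-SVP and -2.3 kcal/mol at ωB97M-V/def2-TZVP: a shift of +0.4 kcal/mol. In this class, with 384 steps counted, shifts run from +0.7 kcal/mol to +2.7 kcal/mol in eight cases of ten, with a median of +1.5 kcal/mol; this step is among those counted and lies under that span. As to a further step of the class, the reaction energy at ωB97M-V/def2-TZVP is estimated as the one at B3LYP-D3(BJ)/def2-SVP plus 1.5 kcal/mol, give or take 1.2 kcal/mol (how far that span reaches from its median); such a margin covers the move from one level to the other and says nothing of the error left at the second. For this step the rule yields -2.7 kcal/mol plus 1.5 kcal/mol, that is -1.2 kcal/mol; the calculation at ωB97M-V/def2-TZVP has -2.3 kcal/mol; the difference, 1.1 kcal/mol, is inside the margin; a step beyond the span's end nearer the median can still lie inside the margin, which is the span's longer side.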